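Groups on the reacting atoms, straight off the drawing: `FC(F)/[N:3]=[CH:6]/[O:9][c:5]1ccccc1>>FC(F)[N:3]([CH:6]=[O:9])[c:5]1ccccc1`. As drawn, from left to right, this step is a Chapman rearrangement. The left side is an imidate, with a phenyl group on O9, a difluoromethyl group on N3 and one hydrogen on C6. The carbon of the difluoromethyl group carries two fluorine atoms and one hydrogen, and it stands directly next to N3. The phenyl ring has six carbons and carries one substituent. C5 is the ring carbon that bears O9, and the ring positions on either side of C5 each carry a hydrogen. In this imidate, C6-N3 is the double bond and O9-C6 is a single bond. N3 has two bonded neighbours on the left side and three on the right side. The right side is a formamide, in which N3 is the amide nitrogen, C6 the formyl carbon and O9 the carbonyl oxygen. The phenyl group sits on N3 there. Neither side has a formal charge. The new bond is C5-N3, between the ring carbon and the nitrogen. C5-O9, between that ring carbon and the oxygen, breaks in the same step. C6-N3 drops to a single bond, and O9-C6 rises to a double bond. In this class one molecule becomes another; both reaction energies are taken between the reactant and the product, each at its lowest located minimum, the reactant side's energy being taken off the product side's; a single level serves throughout, B3LYP-D3(BJ)/def2-SVP in the gas phase, for geometries and harmonic frequencies too; 298.15 K, every species an ideal gas at 1 atm. In electronic energy the reaction energy is -19.1 kcal/mol, in free energy -18.1 kcal/mol: this step's correction comes to +1.0 kcal/mol. The entropy term alone comes to +0.8 kcal/mol: as many molecules leave as entered, and what changes is mostly vibration; the remaining +0.2 kcal/mol of the correction comes from zero-point energy and thermal enthalpy. Class aside, over 14,077 computed steps in which one molecule becomes another, none larger than 26 non-hydrogen atoms, the correction has a median of 0.0 kcal/mol, and four in five lie between -1.7 kcal/mol and +2.8 kcal/mol; where no class is known, nothing is added to the electronic reaction energy; keep a margin of 2.8 kcal/mol. In this one class 151 steps are counted: median correction +1.0 kcal/mol, four fifths of them between +0.4 kcal/mol and +1.9 kcal/mol; this step lies inside that range. The finer rule puts the reaction energy in free energy of a further step of the class at its electronic reaction energy plus 1.0 kcal/mol, margin 0.9 kcal/mol (how far that range reaches from its median); the two margins come from how far the corrections scatter; the error of the level itself is in neither. This step by the coarser rule: -19.1 kcal/mol unchanged, against -18.1 kcal/mol from the calculation, a gap of 1.0 kcal/mol, inside that rule's margin of 2.8 kcal/mol. With the class's median, -19.1 kcal/mol plus 1.0 kcal/mol, the estimate for this step, -18.1 kcal/mol, meets the computed value to the tenth; on this step the class's rule is the closer of the two.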